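`C/[CH:8]=[CH:9]/[CH2:1][CH2:3]/[CH:4]=[CH:6]/Oc1ccccc1`

Look at the drawing with me and begin with what each reacting carbon carries. C8 bears a methyl group and is double-bonded to C9. C6 bears a phenoxy group through its oxygen and is double-bonded to C4. Between those two alkenes you find C1 and C3, two methylene carbons joined by a single bond. Here is the reaction as drawn: `C/[CH:8]=[CH:9]/[CH2:1][CH2:3]/[CH:4]=[CH:6]/Oc1ccccc1>>C[C@@H:8]([CH:9]=[CH2:1])[C@H:6](Oc1ccccc1)[CH:4]=[CH2:3]`.

As drawn, from left to right, this step is a Cope rearrangement.

What must change? You can read it off the two sides: C8-C6 forms and C1-C3 breaks. C9-C1 rises to a double bond, and C3-C4 rises to a double bond. C8-C9 drops to a single bond, and C4-C6 drops to a single bond. The reacting atoms form a ring of six atoms at the transition state, and its shape is a boat.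

What could you forecast from the structures alone? The forecaster expected one transition state on a single-stage path. It reasoned that the two bonds would change in the same region of the path. It expected C1-C3 to stretch and C8-C6 to contract in a synchronous way. The forecaster judged that the geometry would lie roughly midway between the two ends, and that the transition state would be central. The boat was expected to cost extra. The forecaster thought the oxygen on C6 would lower the barrier a little relative to the parent system. The forecaster guessed a value for the barrier from those two thoughts.

Two conventions come next. Unless the sentence names something else, read every energy as electronic energy at B3LYP-D3(BJ)/def2-SVP in the gas phase and every barrier as measured from the minimum at the reactant end of the path. By bond order is meant the Wiberg bond order in the IAO basis.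

Keep your eye on C8-C6 and C1-C3: at 2% of the stretch of the path in which the bonds change, the electronic energy at B3LYP-D3(BJ)/def2-SVP in the gas phase is 14.9 kcal/mol above the minimum at the reactant end of the path, with C8-C6 at 2.69 Å (bond order 0.03), C1-C3 at 1.66 Å (0.92).

In how many stages does the path run? The blind forecast that the path would run in one stage holds: the path runs in one stage.

Where does the transition state lie? The transition state comes at 51% of the stretch of the path in which the bonds change. The blind forecast that the transition state would be central holds: judged by how far the bond changes have come at the transition state, 53% on average (under 40% early, over 60% late), the transition state is central; the per cent of the stretch says where it lies on the way, which is another measure.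

And do C8-C6 and C1-C3 change together? C1-C3 has made half of its change by 40% of the stretch of the path in which the bonds change. C8-C6 has made half of its change by 60% of that stretch. The blind forecast that the two bonds would change together along the path has the numbers leaning against it: they put C1-C3 ahead, though not by enough on every measure for a firm call.

How high is the saddle? The calculation puts it at a barrier of 47.9 kcal/mol in electronic energy above the minimum at the reactant end of the path at ωB97M-V/def2-TZVP//B3LYP-D3(BJ)/def2-SVP in the gas phase. Beside that stands a barrier of 40.1 kcal/mol in electronic energy above the minimum at the reactant end of the path at B3LYP-D3(BJ)/def2-SVP in the gas phase. The blind forecast of 38.0 kcal/mol for the barrier in electronic energy above the minimum at the reactant end of the path at B3LYP-D3(BJ)/def2-SVP in the gas phase turned out 2.1 kcal/mol too low.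

Now look again at C8-C6 and C1-C3: at 74% of the stretch of the path in which the bonds change, the electronic energy at B3LYP-D3(BJ)/def2-SVP in the gas phase is 33.9 kcal/mol above the minimum at the reactant end of the path, with C8-C6 at 2.00 Å (bond order 0.67), C1-C3 at 2.59 Å (0.09).

The point at 74% of that stretch is not the path's end: its energy stands 31.9 kcal/mol above the minimum at the product end of the path. The calculation gives a reaction energy that comes to 2.0 kcal/mol in electronic energy between the minima at the two ends of the path at B3LYP-D3(BJ)/def2-SVP in the gas phase.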